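Start with what is drawn. The alkene `[CH2:5]=[C:4](C)C` has a double bond between C4 and C5. C4 carries two methyl groups, and C5 is a plain methylene end. The other molecule, `[OH:7][CH:1]1[O:9]N1O`, is a ring of three atoms: the carbon C1, the oxygen O9 and a nitrogen that bears a hydroxyl group. C1 carries one hydrogen and a second hydroxyl group, made of O7 and H7.

Which bonds must change to reach `C[C:4](C)([CH3:5])[O:9]N(O)[CH:1]=[O:7]`? C5-H7 forms and C4-O9 forms. O7-H7 breaks and C1-O9 breaks, which opens the small ring. C1-O7 rises to a double bond, and C4-C5 drops to a single bond. The six atoms C4, C5, H7, O7, C1 and O9 make up the ring of the transition state.

What would one expect from the structures alone? The forecaster reasoned that hydrogen goes to C5 and oxygen to C4 because positive charge could build on the carbon with the two methyl groups. It mistook the ring bond from C1 to O9 for the weakest bond present, though the ring's N-O bond is weaker, and so reasoned that C1-O9 would stretch and the hydrogen would begin to move at the outset. The new bond from O9 to C4 was expected only afterwards, so the forecaster pictured two stages through a single transition state. The transition state itself was expected to be central, since the forecaster thought that the cost of ring opening would be offset by the hydrogen transfer. The forecaster judged that the opening ring and the cation at C4 should bring the barrier down, while the transfer of hydrogen to carbon would remain costly.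

Two conventions are needed to follow the path. On the energies, energies are given in electronic energy at B3LYP-D3(BJ)/def2-SVP in the gas phase, unless something else is named, and a barrier is counted from the complex of the two partners. On the bonds, the bond orders are of Wiberg's kind, in the IAO basis.

Where do the atoms stand at the reactant end? The place to look is the hydroxyl hydrogen and the small ring: at 1% of the stretch of the path in which the bonds change the electronic energy at B3LYP-D3(BJ)/def2-SVP in the gas phase is 15.2 kcal/mol above the complex of the two partners, with C5-H7 at 1.75 Å (bond order 0.10), C4-O9 at 2.35 Å (0.03), O7-H7 at 1.00 Å (0.74), C1-O9 at 1.42 Å (0.89).

How high is the top? The calculation gives a 36.8 kcal/mol barrier in electronic energy above the complex of the two partners at B3LYP-D3(BJ)/def2-SVP in the gas phase. With the second functional on the same geometry it gives a 41.4 kcal/mol barrier in electronic energy above the complex of the two partners at ωB97M-V/def2-TZVP//B3LYP-D3(BJ)/def2-SVP in the gas phase. On the height: the blind forecast of 27.0 kcal/mol for the barrier in electronic energy above the complex of the two partners at B3LYP-D3(BJ)/def2-SVP in the gas phase came out 9.8 kcal/mol too low.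

Where does the top lie? In the calculation, the transition state comes at 28% of the stretch of the path in which the bonds change. On its position: the blind forecast that the transition state would be central holds: judged by how far the bond changes have come, the transition state is central.

Beyond the top, the thing to watch is the oxygen O9 between its old carbon and its new one: at 75% of the stretch of the path in which the bonds change the electronic energy at B3LYP-D3(BJ)/def2-SVP in the gas phase is 10.8 kcal/mol above the complex of the two partners, with C5-H7 at 1.09 Å (bond order 0.89), C4-O9 at 1.75 Å (0.72), O7-H7 at 1.86 Å (0.04), C1-O9 at 1.92 Å (0.20).

Do the bonds change one after the other? For one pair the calculation settles it: along the path O7-H7 changes before C4-O9. On the two bonds of O9: the blind forecast that C1-O9 would change before C4-O9 along the path stays open: the calculation does not settle it.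

What is the shape of the path as a whole? On this point, the forecast that the path would run in two stages does not hold: the path has a single stage.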